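`[H]/N=N/[CH:3]=[N:2]\[H].N=[C:9](N)[NH2:7]`

Two new bonds, N7-C3 and C9-N2, and one bond to break, C9-N7: that is what this step asks of you, and here it is as drawn: `[H]/N=N/[CH:3]=[N:2]\[H].N=[C:9](N)[NH2:7]>>[H]/N=N/[CH:3]([NH:2]/[C:9](N)=N/[H])[NH2:7]`. By its class are meant the steps of two public data sets, computed anew, that share its pattern of bonds formed, broken and changed in order between the same elements.

What are the two molecules? On the left stands `[H]/[N:2]=[CH:3]\N=N\[H]`, an imine. Its carbon C3 bears one hydrogen and a nitrogen-nitrogen double bond, whose end nitrogen carries a hydrogen of its own. C3 is double-bonded to N2, and N2 bears one hydrogen. The partner is guanidine, `N=[C:9](N)[NH2:7]`. Its carbon C9 carries three nitrogens: one joined by a double bond and bearing one hydrogen, and two amino groups with two hydrogens each. N7 is the nitrogen of one of those amino groups. Neither molecule has a formal charge.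

Now take the reacting atoms one at a time. Where does N7 go? To C3: N7-C3 forms and C9-N7 breaks, and N7 keeps both of its hydrogens. What happens at N2? C9-N2 forms and C3-N2 drops to a single bond, and N2 keeps its one hydrogen. Does any hydrogen change its place? As drawn, none does. And how do these atoms stand at the saddle point? There N7, C3, N2 and C9 form a ring of four atoms.

What is new in the product, `[H]/N=N/[CH:3]([NH2:7])[NH:2]/[C:9](N)=N/[H]`? C3 now bears the amino group of N7, and N2 links C3 to C9. Besides N2, C9 now bears two nitrogens: the double-bonded one and one amino group.

Counted from the separated molecules: electronic energies, gas phase, geometries from B3LYP-D3(BJ)/def2-SVP throughout. At B3LYP/def2-SVP this step's barrier is 50.0 kcal/mol, at B3LYP-D3(BJ)/def2-SVP 44.8 kcal/mol: a move by -5.2 kcal/mol. That move has a median of -6.7 kcal/mol in its class (106 steps computed alike) and runs from -8.1 kcal/mol to -5.1 kcal/mol in eight of ten: this step lies inside that span. For a next step of this class computed alike: add the class's median to the barrier at B3LYP/def2-SVP and allow for 1.6 kcal/mol: in eight of ten or more of these steps the sum lay that near the barrier at B3LYP-D3(BJ)/def2-SVP. For this step the sum is 43.3 kcal/mol and the barrier at B3LYP-D3(BJ)/def2-SVP 44.8 kcal/mol: 1.5 kcal/mol apart, within the allowance; without the median added the miss is 5.2 kcal/mol; this step is itself among the 106 steps counted.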